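`C[C:1](C)(/[CH:2]=[CH:8]/Cl)[O:3][C:9]#[N:6]`

C1 carries two methyl groups and the oxygen O3, and O3 is bound to the cyano carbon C9 with its nitrogen N6. Next to C1 stands C2, which is double-bonded to C8, and C8 bears a chlorine. The step as drawn is `C[C:1](C)(/[CH:2]=[CH:8]/Cl)[O:3][C:9]#[N:6]>>C[C:1](C)=[CH:2][C@H:8](Cl)[N:6]=[C:9]=[O:3]`.

The step drawn here, read from left to right, is a [3,3]-sigmatropic rearrangement of an allylic cyanate or thiocyanate to an isocyanate or isothiocyanate.

N6-C8 forms and O3-C1 breaks. In the drawn product C1-C2 rises to a double bond, C2-C8 drops to a single bond, C9-N6 drops from a triple to a double bond and C9-O3 rises to a double bond. At the transition state the reacting atoms form a ring of six atoms.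

The forecaster reasoned that stretching O3-C1 should build allylic cation character, which the two methyl groups should stabilize. It reasoned that the chlorine on C8 should donate lone-pair density into the positive charge at that end. The forecaster concluded that O3-C1 should change ahead of N6-C8. The forecaster expected a path in one stage with no intermediate, since the two fragments should stay held together by the emerging nitrogen-carbon contact. The forecaster reasoned that a strongly exothermic step should not have a late transition state, and that the extended carbon-oxygen bond beside a still long nitrogen-carbon distance should make it central. The forecaster expected a facile step, and it thought that tertiary substitution with a halogen at the receiving end should lower the barrier further.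

Now the path itself. Unless the sentence names something else, read every energy as electronic energy at B3LYP-D3(BJ)/def2-SVP in the gas phase and every barrier as measured from the minimum at the reactant end of the path. The bond orders are of Wiberg's kind, in the IAO basis and the charges are IAO charges. The atoms to watch are N6, C8, O3 and C1. The point at 2% of the stretch of the path in which the bonds change has an electronic energy at B3LYP-D3(BJ)/def2-SVP in the gas phase of 4.8 kcal/mol above the minimum at the reactant end of the path, with 2.85 Å for N6-C8 (bond order 0.02), 1.60 Å for O3-C1 (0.70).

Where does the transition state lie? The transition state is reached at 38% of the stretch of the path in which the bonds change. The blind forecast that the transition state would be central holds: at the transition state the two forming and breaking bonds stand, on average, at 44% of their change in bond order; under 40% counts as early and over 60% as late, so it is central; the per cent of the stretch measures something else, the place on the way.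

Do O3-C1 and N6-C8 change together or one after the other? The blind forecast that O3-C1 would change before N6-C8 along the path holds: along the path N6-C8 lags behind O3-C1.

How far apart do the two bonds reach their midpoints? O3-C1 has made half of its change by 23% of the stretch of the path in which the bonds change, and N6-C8 has made half of its change by 70% of that stretch.

The blind forecast that the path would run in one stage holds: the path runs in one stage.

How high is the climb? The calculation gives a barrier of 17.3 kcal/mol at ωB97M-V/def2-TZVP//B3LYP-D3(BJ)/def2-SVP in the gas phase, in electronic energy, above the minimum at the reactant end of the path. The path itself carries a barrier of 11.2 kcal/mol at B3LYP-D3(BJ)/def2-SVP in the gas phase, in electronic energy, above the minimum at the reactant end of the path. The blind forecast of 22.0 kcal/mol for the barrier in electronic energy above the minimum at the reactant end of the path at B3LYP-D3(BJ)/def2-SVP in the gas phase turned out 10.8 kcal/mol too high.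

Toward the far side of the stretch, N6-C8 and O3-C1 are the bonds to read once more. The point at 98% of the stretch of the path in which the bonds change has an electronic energy at B3LYP-D3(BJ)/def2-SVP in the gas phase of 15.3 kcal/mol below the minimum at the reactant end of the path, with 1.50 Å for N6-C8 (bond order 0.91), 2.77 Å for O3-C1 (0.01).

The path goes on beyond the point at 98% of that stretch: the energy there is still 14.3 kcal/mol above the minimum at the product end of the path. The whole step comes with a -29.6 kcal/mol reaction energy at B3LYP-D3(BJ)/def2-SVP in the gas phase, in electronic energy, between the minima at the two ends of the path. B3LYP-D3(BJ)/def2-SVP puts this step's reaction energy too low: on the same geometries ωB97M-V/def2-TZVP gives -23.8 kcal/mol.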